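The forecaster had the structures, the bonds that change, the level and the medium, and it had no length, bond order or energy from the calculation. The step as drawn is `CCOC(=O)[C:2]([N:1](C)[CH2:7][CH:5]=[CH2:4])=[CH2:8]>>CCOC(=O)/[C:2](=[N:1]/C)[CH2:8][CH2:4][CH:5]=[CH2:7]`. The step drawn here, read from left to right, is a Claisen-type [3,3]-sigmatropic rearrangement of an allyl vinyl or allyl aryl ether, sulfide or amine. In the reactant, `[CH2:4]=[CH:5][CH2:7][N:1](C)[C:2](=[CH2:8])C(=O)OCC`, N1 carries a methyl group, the allyl chain that begins at C7, and C2. C2 in turn holds the ester group and the methylene end C8. Six atoms make up the chain that reorganises: C8, C2, N1, C7, C5 and C4. The drawing requires that C8-C4 forms and N1-C7 breaks, while C2-N1 and C7-C5 each rise to a double bond and C8-C2 and C5-C4 each drop to a single bond.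

The forecaster reasoned that the nitrogen lone pair and the ester group on C2 would polarise the C8-C2 double bond. It reasoned that C8 would then be nucleophilic toward C4, and that this polarisation would help the new carbon-carbon bond start forming as the carbon-nitrogen bond weakened. The forecaster expected a lower barrier than an all-carbon rearrangement would have. An imine conjugated with the ester should replace the enamine, and the forecaster judged that this would strongly stabilise the product. The step should therefore be well exothermic, and that should push the transition state toward the reactant side. The forecaster pictured an early transition state with the forming bond still long and the breaking bond only moderately stretched.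

Take the bond that must break. The optimised structures carry N1-C7 at 1.47 Å at the reactant end of the path and N1-C7 at 1.94 Å at the transition state. The forecast of 2.00 Å for N1-C7 is 0.06 Å longer than the calculated value and counts as a hit. Turning to the carbon-carbon contact, the calculation has C8-C4 at 2.10 Å. The forecast of 2.25 Å for C8-C4 is 0.15 Å longer than the calculated value and counts as a hit. The product has C8-C4 at 1.55 Å at the product end of the path.

Lengths give one view of the transition state, and bond orders give another. Here, by bond order is meant the Wiberg bond order in the IAO basis, by charge the IAO charge, at B3LYP-D3(BJ)/def2-SVP. The bonds that form and break show C8-C4 with a bond order of 0.46 at the transition state and N1-C7 with a bond order of 0.50. Another pair stands at C2-N1 with a bond order of 1.38 and C7-C5 with a bond order of 1.39. The remaining pair stands at C8-C2 with a bond order of 1.38 and C5-C4 with a bond order of 1.45.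

How far has each bond travelled? C8-C4 has covered 47% of the way to its product bond order, and N1-C7 has covered 48% of the way to its product bond order. Compared directly, at the transition state, N1-C7 and C8-C4 are about equally far along. Over both bonds, the two forming and breaking bonds have made 48% of their change in bond order on average at the transition state. The blind forecast that the transition state would be early does not hold: the saddle point is central.

The charges can be followed at the atoms of the breaking bond. One atom carries -0.18 e on N1 at the reactant end of the path and then -0.23 e on N1 at the transition state. The other carries -0.14 e on C7 at the reactant end of the path and then -0.19 e on C7 at the transition state. Along the route from reactant to product, the path has a single stage.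

Now the energies. To fix the convention, what follows is electronic energy at ωB97M-V/def2-TZVP on geometries from B3LYP-D3(BJ)/def2-SVP in the gas phase wherever nothing else is named, with each barrier counted from the minimum at the reactant end of the path. For the step as drawn, the calculation arrives at a reaction energy in electronic energy between the minima at the two ends of the path at ωB97M-V/def2-TZVP//B3LYP-D3(BJ)/def2-SVP in the gas phase that comes to -7.9 kcal/mol. For the climb to the transition state, the computed figure is a barrier of 34.8 kcal/mol in electronic energy above the minimum at the reactant end of the path at ωB97M-V/def2-TZVP//B3LYP-D3(BJ)/def2-SVP in the gas phase. The blind forecast of 26.0 kcal/mol for the barrier in electronic energy above the minimum at the reactant end of the path at ωB97M-V/def2-TZVP//B3LYP-D3(BJ)/def2-SVP in the gas phase lies 8.8 kcal/mol under the calculated value.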